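`COC(=O)CC[C@@:8]1([N:6](C)C)[N:4]=[N:2]1`

Two groups stand on the ring carbon C8 of the reactant, a dimethylamino group and a saturated chain that ends in a methyl ester: `COC(=O)CC[C@@:8]1([N:6](C)C)[N:4]=[N:2]1>>COC(=O)CC[C:8][N:6](C)C.[N:4]#[N:2]`. The step drawn here, read from left to right, is a loss of dinitrogen from a diazirine to a carbene. The reactant contains a three-membered ring of C8, N4 and N2. C8 has four neighbours: N4 and N2 in the ring, N6 of the dimethylamino group, and the methylene carbon that starts the chain. It bears no hydrogen. C8-N4 and C8-N2 are drawn as single bonds, and N4-N2 is drawn as a double bond. N4 and N2 carry no substituent: each is bonded to C8 and to the other ring nitrogen. N6 bears two methyl groups and is attached directly to C8. The chain has two methylene groups between C8 and the carbonyl carbon of the ester, and the second oxygen of the ester bears a methyl group. The ester group lies outside the bonds that change, and no further reagent is drawn. One molecule of reactant gives two molecules of product. C8-N4 breaks and C8-N2 breaks, and the three-membered ring is gone. N4 and N2 now form dinitrogen, in which N4-N2 is drawn as a triple bond and each nitrogen has the other as its one neighbour. C8 is now the carbene carbon and bears two neighbours, N6 and the methylene carbon of the chain. C8-N6 is drawn as a single bond on both sides of the arrow. In this class one molecule passes through the saddle point; level, geometries and harmonic frequencies: B3LYP-D3(BJ)/def2-SVP, gas phase; both barriers count from the reactant at its lowest located minimum. Vibrations keep half a quantum each even at absolute zero: the zero-point energy; its change on the way to the saddle point goes into the barrier. The barrier goes from 20.3 kcal/mol in electronic energy to 18.3 kcal/mol with zero-point energy: by -2.0 kcal/mol. 53 reactions counted for the class: a median correction of -2.0 kcal/mol, four in five between -2.4 kcal/mol and -1.7 kcal/mol. What to try on a further reaction of the class: take off 2.0 kcal/mol, allow a margin of 0.4 kcal/mol; at least four cases in five stayed inside that. Here: 20.3 kcal/mol less 2.0 kcal/mol leaves 18.3 kcal/mol, against 18.3 kcal/mol computed: 0.0 kcal/mol apart, inside the margin.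

How often such an estimate holds was counted on some computed cases of the class; for further cases it may hold less often.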